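`C[c:2]1c(=O)o[cH:1][cH:5][cH:3]1.CO[C:4]#[C:6]C`

The first thought on seeing the two structures would be of the pyrone ring and its four carbons, running from C2 through C3 and C5 to C1. The step in full is `C[c:2]1c(=O)o[cH:1][cH:5][cH:3]1.CO[C:4]#[C:6]C>>CO[C:4]1=[C:6](C)[C@@H:1]2OC(=O)[C@@:2]1(C)[CH:3]=[CH:5]2`. The step drawn here, read from left to right, is a Diels-Alder reaction of a 2-pyrone with an alkyne. In this step, partner A is `C[c:2]1[cH:3][cH:5][cH:1]oc1=O`, which bears C1, C2, C3 and C5, and partner B is `C[C:6]#[C:4]OC`, which bears C4 and C6. As drawn, C2-C4 and C1-C6 are the two new bonds. The product is a bridged bicycle in which the ester group spans a new six-membered ring.

The forecaster reasoned that the methoxy group on C4 would make C6 the nucleophilic end of the alkyne. It reasoned that C1 beside the ring oxygen would be the more electrophilic end of the diene. The forecaster concluded that C1-C6 would be the shorter forming bond at the transition state, and it reasoned that C2-C4 would trail because C2 would turn quaternary beside the ester carbonyl. The forecaster reasoned that an alkyne would be a reluctant dienophile, and it thought that the lost conjugation of the pyrone and the quaternary centre would add to the cost. It reasoned that the entropy lost on bringing two molecules together would count in full, and it argued that the polar contrast between partner A and partner B would offset part of this. The forecaster inferred a single value for the free-energy barrier from that balance. The forecaster judged that the transition state would be central, with one forming bond moderately formed and the other still long.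

The optimised saddle point has a single imaginary frequency of 497i cm-1. The calculation places C1-C6 at 2.03 Å at the transition state. The forecast of 2.15 Å for C1-C6 came out 0.12 Å too long, which counts as a hit. The same structure has C2-C4 at 2.55 Å; the forecast of 2.55 Å for C2-C4 came out exactly right, which counts as a hit. For comparison, the optimised product has C1-C6 at 1.52 Å at the product end of the path and C2-C4 at 1.54 Å.

The electronic structure of the saddle point comes next. The charges are IAO charges and the bond orders are of Wiberg's kind, in the IAO basis, at B3LYP-D3(BJ)/def2-SVP. The two forming bonds carry a bond order of 0.44 for C1-C6 at the transition state and a bond order of 0.20 for C2-C4. Elsewhere in the framework the saddle point has a bond order of 1.45 for C3-C5 and a bond order of 2.26 for C4-C6. C1-C6 has made 45% of its change in bond order, while C2-C4 has made 21% of its change in bond order. On average the two forming bonds stand at 33% of their change in bond order. The blind forecast that the transition state would be central does not hold: this is an early transition state. In the imaginary mode, C1-C6 makes up 76% of the stretching of the two forming bonds in the imaginary mode. Over the whole path, along the path the bonds change in one stage.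

The frontier orbitals of the partners come next. The gap from the HOMO of partner B to the LUMO of partner A at B3LYP-D3(BJ)/def2-SVP, 4.5 eV, is smaller than the gap from the HOMO of partner A to the LUMO of partner B at B3LYP-D3(BJ)/def2-SVP, 8.0 eV. At the saddle point itself, partner B has given up 0.11 e of charge at the transition state.

The energies remain. What follows is free energy (harmonic, 1 M) at ωB97M-V/def2-TZVP on geometries from B3LYP-D3(BJ)/def2-SVP in the gas phase wherever nothing else is named, with each barrier counted from the separated molecules. The 21.0 kcal/mol of electronic energy to distort partner A, the 16.7 kcal/mol of electronic energy to distort partner B and the electronic interaction energy of -19.7 kcal/mol between them add up to the barrier of 18.0 kcal/mol in electronic energy above the separated molecules at B3LYP-D3(BJ)/def2-SVP in the gas phase. Across the whole step the calculation gives a reaction energy of -26.9 kcal/mol in free energy (harmonic, 1 M) between the separate, relaxed molecules of the two sides at ωB97M-V/def2-TZVP//B3LYP-D3(BJ)/def2-SVP in the gas phase. The step then faces a barrier in free energy (harmonic, 1 M) above the separated molecules at ωB97M-V/def2-TZVP//B3LYP-D3(BJ)/def2-SVP in the gas phase that comes to 36.5 kcal/mol. The blind forecast of 30.0 kcal/mol for the barrier in free energy (harmonic, 1 M) above the separated molecules at ωB97M-V/def2-TZVP//B3LYP-D3(BJ)/def2-SVP in the gas phase came out 6.5 kcal/mol too low.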